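Notes to self on the cycloaddition `C1CC1[C:6]([CH:3]=[CH2:7])=[CH2:5].N#C/[CH:4]=[CH:1]/Cl>>N#C[C@@H:4]1[CH2:5][C:6](C2CC2)=[CH:3][CH2:7][C@H:1]1Cl`. The forecaster could see the two drawn reactants, the drawn product, the bonds that change, and the kind of energy asked for. It could not see any computed geometry, bond order, charge or energy.

Names to start with: partner A is `[CH2:7]=[CH:3][C:6](=[CH2:5])C1CC1`, which bears C3, C5, C6 and C7, and partner B is `N#C/[CH:4]=[CH:1]/Cl`, which bears C1 and C4. Read off the drawing, C6 carries the cyclopropyl ring, C4 carries the cyano group and C1 carries the chlorine. C7-C1 forms and C5-C4 forms, so a ring of six carbons closes. C3-C6 rises to a double bond. C7-C3 drops to a single bond, C6-C5 drops to a single bond, and C1-C4 drops to a single bond. The reacting atoms form a ring of six atoms at the saddle point, and the path treated is the exo one.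

Now the forecast, shortened. The forecaster reasoned that the cyclopropyl group should feed electron density into the diene and put the larger orbital weight on C5. It thought that the cyano group should make the other molecule a good acceptor, with the larger vacant weight expected on C1. The forecaster argued that pairing C5 with C4 would be an imperfect orbital match, so the barrier should sit somewhat above that of the better-matched pairing. It reasoned that chlorine would take a bit of reactivity away through its lone pairs. On lengths, the forecaster thought that the bond to C4 would trail because that carbon should be stabilised by conjugation with the cyano group. C5-C4 was therefore expected to be the longer contact, and C7-C1 was expected to be the tighter one, drawn in by the acceptor weight on C1. The forecaster judged that both distances would be ordinary ones for a cycloaddition, and that the saddle point should be central.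

On to the calculation, geometry before energy. The optimised saddle point has a C7-C1 distance of 2.16 Å at the transition state. For this contact, the forecast of 2.18 Å for C7-C1 came out 0.02 Å too long, which counts as a hit. The other new contact shows a C5-C4 distance of 2.38 Å. The forecast of 2.30 Å for C5-C4 came out 0.08 Å too short, which counts as a hit. At the far end of the path these become a C7-C1 distance of 1.52 Å at the product end of the path and a C5-C4 distance of 1.54 Å.

Convention for what comes next: the charges are IAO charges and the bond orders are of Wiberg's kind, in the IAO basis, at B3LYP-D3(BJ)/def2-SVP. Between the two molecules, partner A has given up 0.15 e of charge at the transition state. Within the ring, the calculation finds C3-C6 with a bond order of 1.32 at the transition state, C7-C3 with a bond order of 1.49 and C1-C4 with a bond order of 1.43. As a path, along the path the bonds change in one stage, and the saddle point has a synchronicity of 0.87 at the transition state.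

Energies need their own convention: what follows is electronic energy at ωB97M-V/def2-TZVP on geometries from B3LYP-D3(BJ)/def2-SVP in the gas phase wherever nothing else is named, with each barrier counted from the separated molecules. The whole reaction has a reaction energy in electronic energy between the separate, relaxed molecules of the two sides at ωB97M-V/def2-TZVP//B3LYP-D3(BJ)/def2-SVP in the gas phase that comes to -50.8 kcal/mol. The climb comes out as a 19.2 kcal/mol barrier in electronic energy above the separated molecules at ωB97M-V/def2-TZVP//B3LYP-D3(BJ)/def2-SVP in the gas phase. Against that number, the blind forecast of 22.0 kcal/mol for the barrier in electronic energy above the separated molecules at ωB97M-V/def2-TZVP//B3LYP-D3(BJ)/def2-SVP in the gas phase came out 2.8 kcal/mol too high.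

Where on the path does the saddle point sit? In bond-order terms, the two forming bonds have made 35% of their change in bond order on average at the transition state. On its position: the blind forecast that the transition state would be central does not hold: the saddle point is early.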